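The question is how high the barrier of the rearrangement `C[CH2:4][C@H:2](C)[C:5](C)(C)[O:6]O>>C[CH2:4][C:5](C)(C)[C@H:2](C)[O:6]O` is, how long the two carbon-carbon bonds at C4 are at the transition state, and where that transition state stands along the path.

The forecaster pictured a single concerted event, with two groups trading places across the C2-C5 bond. As drawn, C2 bears a hydrogen, a methyl group and the ethyl group, whose methylene carbon is C4. C5 bears two methyl groups and the hydroperoxy group, attached through O6. In the product, C5 is a quaternary carbon carrying the ethyl group, and C2 carries the hydroperoxy group, its methyl group and its hydrogen. C5-C4 and C2-O6 form, C2-C4 and C5-O6 break, and the C2-C5 bond stays in place.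

The forecaster argued that no ring, multiple bond or bond to hydrogen would supply a driving force. It concluded that the only driving force would be the redistribution of substituents between two well substituted carbons. The forecaster judged the two sides to be close in energy, and it inferred a central transition state. The forecaster pictured C4 and O6 each bridging C2 and C5 through long partial bonds in a four-membered array. Carbon migration of this concerted kind should need a three-centre, two-electron bridge at C4, and that bridge should be costly. The forecaster thought O6 would give only slight help because a peroxide oxygen would be a poor donor. The forecaster concluded that these two costs would fix the barrier, and it guessed a figure for it. It guessed a distance for each carbon-carbon partial bond. The two methyl groups on C5 should hold the incoming ethyl group off, so C5-C4 would be slightly longer than C2-C4.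

The energies come first. Barriers are counted from the minimum at the reactant end of the path; unless something else is named they are given in electronic energy, in the gas phase, at ωB97M-V/def2-TZVP//B3LYP-D3(BJ)/def2-SVP. For this step the calculation gives a barrier of 92.7 kcal/mol in electronic energy above the minimum at the reactant end of the path at ωB97M-V/def2-TZVP//B3LYP-D3(BJ)/def2-SVP in the gas phase. The blind forecast of 63.0 kcal/mol for the barrier in electronic energy above the minimum at the reactant end of the path at ωB97M-V/def2-TZVP//B3LYP-D3(BJ)/def2-SVP in the gas phase was 29.7 kcal/mol too low. The step as a whole comes with a 1.7 kcal/mol reaction energy in electronic energy between the minima at the two ends of the path at ωB97M-V/def2-TZVP//B3LYP-D3(BJ)/def2-SVP in the gas phase.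

Next comes the geometry, and C4 is the atom to watch, the carbon that moves from C2 to C5. C2-C4 is the bond that breaks. The old bond starts from a C2-C4 distance of 1.55 Å at the reactant end of the path. The saddle point shows a C2-C4 distance of 2.11 Å at the transition state; the forecast of 2.05 Å for C2-C4 was 0.06 Å too short, which counts as a hit. C5-C4 is the new bond at C4. The finished bond has a C5-C4 distance of 1.56 Å at the product end of the path. The optimised structure of the saddle point has a C5-C4 distance of 2.20 Å at the transition state; the forecast of 2.15 Å for C5-C4 was 0.05 Å too short, which counts as a hit.

O6 moves the opposite way, from C5 to C2, and its two bonds complete the ring of four atoms. C5-O6 breaks and C2-O6 forms. The old carbon-oxygen bond begins with a C5-O6 distance of 1.45 Å at the reactant end of the path. The saddle point carries a C5-O6 distance of 2.30 Å at the transition state and a C2-O6 distance of 2.19 Å. The finished carbon-oxygen bond has a C2-O6 distance of 1.43 Å at the product end of the path.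

What remains is the look of the transition state. The bond orders are of Wiberg's kind, in the IAO basis and the charges are IAO charges, at B3LYP-D3(BJ)/def2-SVP. The two atoms of the new carbon-oxygen bond are the place to begin. The reactant end of the path has O6 with a charge of -0.25 e at the reactant end of the path and C2 with a charge of -0.10 e. The transition state has O6 with a charge of -0.52 e at the transition state and C2 with a charge of 0.06 e.

How far has each bond come? The bonds at C4 show a bond order of 0.38 for C2-C4 and a bond order of 0.35 for C5-C4. Those at O6 show a bond order of 0.16 for C5-O6 and a bond order of 0.21 for C2-O6. C2-C4 has covered 62% of the way to its product bond order, and C5-C4 has covered 35% of the way to its product bond order. C5-O6 has covered 85% of the way to its product bond order, and C2-O6 has covered 20% of the way to its product bond order. In sequence, along the path C2-O6 lags behind C5-O6, and along the path C2-C4 changes before C2-O6. The four forming and breaking bonds have made 51% of their change in bond order on average at the transition state. As to the position of the saddle point on the path, the blind forecast that the transition state would be central holds: the transition state is central.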